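What sits on the reacting atoms can be read off the drawing: `Cl[C:6]#[N+:3][O-:4].C/[N:7]=[CH:5]/CC(F)F>>C[N:7]1[C:6](Cl)=[N:3][O:4][C@@H:5]1CC(F)F`.

As drawn, from left to right, this step is a 1,3-dipolar cycloaddition of a nitrile oxide to an imine.

What are the two starting molecules? The nitrile oxide `[O-:4][N+:3]#[C:6]Cl` is a chain of C6, N3 and O4, with a chlorine on C6. C6-N3 is drawn as a triple bond, N3 carries a formal plus charge and O4 a formal minus charge. The imine `C/[N:7]=[CH:5]/CC(F)F` has its double bond between N7 and C5. A methyl group stands on N7. C5 bears one hydrogen and a difluoroethyl group, whose methylene end is attached to C5.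

What is the product? `C[N:7]1[C:6](Cl)=[N:3][O:4][C@@H:5]1CC(F)F` is a neutral molecule with a ring of five atoms, in the order N7, C6, N3, O4, C5.

Which bonds are new, and which are gone? The carbon C6 is joined to the nitrogen N7, and the oxygen O4 to the carbon C5: C6-N7 and O4-C5 are the two new bonds. No drawn link between two atoms is gone entirely. C6-N3 is drawn double on the product side, and N7-C5 drops to a single bond.

What is new at C5? It now carries four different substituents and is drawn with a defined configuration.

The comparison is of electronic energies in the gas phase; one set of geometries, optimised at B3LYP-D3(BJ)/def2-SVP, serves both levels; reaction energies are differences between the separate, relaxed molecules of the two sides.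

The reaction energy of this step is -51.8 kcal/mol at B3LYP-D3(BJ)/def2-SVP, -45.0 kcal/mol at B3LYP-D3(BJ)/def2-TZVP: a shift of +6.8 kcal/mol.

In this class, with 74 steps counted, the same change of level shifts the reaction energy by +5.4 kcal/mol in the median, by +4.2 kcal/mol to +6.8 kcal/mol in eight of ten; among those counted, this step lies at the upper end of that span.

For a further step of this class, add 5.4 kcal/mol to its reaction energy at B3LYP-D3(BJ)/def2-SVP to estimate the one at B3LYP-D3(BJ)/def2-TZVP, give or take 1.4 kcal/mol, that span's farthest reach from its median; what the margin covers is the shift's spread among the counted steps, not the error of either level.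

Applied to this step, the rule turns -51.8 kcal/mol into -46.4 kcal/mol (plus 5.4 kcal/mol), where B3LYP-D3(BJ)/def2-TZVP gives -45.0 kcal/mol; the difference, 1.4 kcal/mol, is inside the margin. This step's reaction energy is better taken from ωB97M-V/def2-TZVP, which on the same geometries gives -55.9 kcal/mol.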